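`CS[C:6](=[S:4])[O:1][c:7]1ccccc1>>CS[C:6]([S:4][c:7]1ccccc1)=[O:1]`

`CS[C:6](=[S:4])[O:1][c:7]1ccc(-c2c(F)c(F)c(F)c(F)c2F)cc1>>CS[C:6]([S:4][c:7]1ccc(-c2c(F)c(F)c(F)c(F)c2F)cc1)=[O:1]`

Each of the two reactions drawn here, read from left to right, is a 1,3 shift of an aryl group from oxygen to sulfur in O-aryl thiono compounds.

One change separates the two structures: the ring carbon para to C7 carries a hydrogen atom in the hydrogen member and a pentafluorophenyl group in the pentafluorophenyl member. That group is a second benzene ring, joined through one carbon-carbon single bond, with fluorine on each of its five remaining carbons. Its point of attachment lies three ring bonds from C7. That puts it on no reacting atom and next to none.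

Now the core, which both members share. C6 is the central carbon of each reactant: double-bonded to S4, single-bonded to O1, and also carrying a sulfur with a methyl group on it. O1 links C6 to C7, the ring carbon that holds the aryl ring to the rest of the molecule. The same bonds change in both reactions. C7-S4 forms and C7-O1 breaks, so the aryl ring ends up on S4. O1-C6 rises to a double bond and C6-S4 drops to a single bond. The methyl-bearing sulfur stays on C6 throughout.

Each product is a carbonyl compound: C6 is double-bonded to O1 and holds two sulfurs, the methyl-bearing one and S4. The hydrogen member's product has a plain phenyl ring on S4; the pentafluorophenyl member's product has a ring there with the pentafluorophenyl group para to C7.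

A barrier means, for both members, the height above the reactant at its lowest located minimum; at 1.0 kcal/mol or less a gap counts as too close to call; no structure is optimised anew in the solvent model: the geometries are the gas-phase ones; all barriers here are electronic energies from one level, B3LYP-D3(BJ)/def2-SVP.

In the gas phase, the hydrogen member has a barrier of 40.4 kcal/mol and the pentafluorophenyl member one of 39.3 kcal/mol; the gap is 1.1 kcal/mol, and the lower barrier is the pentafluorophenyl member's.

In a conductor-like polarizable continuum model of toluene one finds a barrier of 40.9 kcal/mol for the hydrogen member and of 39.9 kcal/mol for the pentafluorophenyl member; at 1.0 kcal/mol apart the two are too close to call.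

Between the gas phase and the conductor-like model of toluene the two barriers move by +0.5 kcal/mol (the hydrogen member) and +0.6 kcal/mol (the pentafluorophenyl member); taken as the pentafluorophenyl member's barrier less the hydrogen member's, the gap is -1.1 kcal/mol in the gas phase and -1.0 kcal/mol in the conductor-like model of toluene, a move of 0.1 kcal/mol.

Across 177 counted pairs of 162 reactions in this class, 0.2 kcal/mol is the median size of a barrier's move and 0.1 kcal/mol that of a gap's; eight of ten gaps move by 0.3 kcal/mol or less; taken over the 48 pairs whose gap is called in the gas phase: the same order in the conductor-like model of toluene in 39, the other order in none, too close to call in 9; the class's count takes in this pair too.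

When a further pair of the class is taken up, carry the gap over from the gas phase to the conductor-like model of toluene unchanged and allow 0.3 kcal/mol, which covers eight cases of ten; a barrier by itself moves by 0.2 kcal/mol in the median, at least twice as far as a gap (0.1 kcal/mol); the 0.3 kcal/mol comes from the spread of the gaps' moves and says nothing of the error of the continuum model.

For this pair the gap's move is 0.1 kcal/mol: within the 0.3 kcal/mol that covers eight cases of ten; the order of the two is called in the gas phase and too close to call in the conductor-like model of toluene.

How often such an estimate holds was counted on some computed cases of the class; for further cases it may hold less often.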